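Start with what sits around the reacting atoms in `CC(C)C[C:9](=[CH2:5])[CH2:8][S@@+:4](C)[CH2-:6]>>CC(C)C[C:9]([CH2:5][CH2:6][S:4]C)=[CH2:8]`. The sulfur S4 bears a formal positive charge and three carbon groups: a methyl group, the methylene C6 and the methylene C8. C6 carries the formal negative charge, right next to S4. As drawn, from left to right, this step is a [2,3]-sigmatropic rearrangement of an allylic sulfonium or ammonium ylide.

What lies beyond C8? C8 is joined to C9, and C9 is the inner carbon of a carbon-carbon double bond whose outer end is the methylene C5. C9 also carries an isobutyl group, whose carbons bear no label and keep all their bonds. You are looking at one overall neutral molecule, then, with an allyl unit of C5, C9 and C8 hanging on the charged sulfur.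

Which bonds have to change? Read them off the labels. C5-C6 forms, joining the negatively charged methylene to the outer end of the double bond. C8-S4 breaks. C9-C8 rises to a double bond, and C5-C9 drops to a single bond. S4-C6 is drawn as a single line on both sides. At the saddle point the reacting atoms S4, C6, C5, C9 and C8 form a ring of five atoms.

And what is new in the thioether `[CH2:8]=[C:9]([CH2:5][CH2:6][S:4]C)CC(C)C`? A two-carbon link of C5 and C6 now runs from C9 to the uncharged sulfur S4, which bears C6 and the methyl group, and C8 is now the terminal methylene of the double bond at C9.

Counted from the reactant at its lowest located minimum: electronic energies, gas phase, geometries from B3LYP-D3(BJ)/def2-SVP throughout. At B3LYP-D3(BJ)/def2-SVP this step's barrier is 2.0 kcal/mol, at ωB97M-V/def2-TZVP 6.9 kcal/mol: a move by +4.9 kcal/mol. Of its class 31 steps are computed alike: for them that move has a median of +6.3 kcal/mol, and eight of ten lie between +4.0 kcal/mol and +8.8 kcal/mol: this step lies inside that span. In eight of ten or more of these steps the class's median, added to the barrier at B3LYP-D3(BJ)/def2-SVP, gave the barrier at ωB97M-V/def2-TZVP to within 2.5 kcal/mol: on a next step of the class computed alike allow for that much. For this step too the sum came within the allowance: 8.3 kcal/mol, 1.4 kcal/mol from its barrier at ωB97M-V/def2-TZVP; with nothing added the two barriers lie 4.9 kcal/mol apart; this step is one of the 31 steps counted.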